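How high is the barrier in `CO[C@H:7]1[C:3](=O)[CH:8]=[C:1]1c1ccc(C)cc1>>CO/[CH:7]=[C:1](/c1ccc(C)cc1)[CH:8]=[C:3]=O`, and how far does that number depend on the level of theory?

Begin with the bonds. C3-C7 breaks, and the four-membered ring of the reactant opens there. C3-C8 rises to a double bond, C1-C7 rises to a double bond, and C8-C1 drops to a single bond. These are all four bonds of the ring, among the atoms C1, C3, C7 and C8, so every bond of that ring changes. The methoxy group stays on C7, the tolyl group stays on C1, and the oxygen stays on C3. The step drawn here, read from left to right, is an electrocyclic ring opening of a cyclobutenone to a vinylketene.

The saddle point and the minima on both sides were optimised at B3LYP-D3(BJ)/def2-SVP, and each other level below is a single point on those geometries. Two questions are open. How high does the saddle point stand above the reactant, and does the step cost energy or release it? And how large is the shift in the barrier when the level changes?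

What follows is electronic energy at B3LYP-D3(BJ)/def2-SVP in the gas phase wherever nothing else is named, with each barrier counted from the reactant at its lowest located minimum. The ring opening meets a barrier of 33.4 kcal/mol in electronic energy above the reactant at its lowest located minimum at B3LYP-D3(BJ)/def2-SVP in the gas phase. Between reactant and product, the calculation finds a reaction energy in electronic energy between the separate, relaxed molecules of the two sides at B3LYP-D3(BJ)/def2-SVP in the gas phase that comes to -2.6 kcal/mol.

Next come the two levels that change the basis set alone. The first of them gives the opening a barrier of 33.8 kcal/mol in electronic energy above the reactant at its lowest located minimum at B3LYP-D3(BJ)/6-31G(d)//B3LYP-D3(BJ)/def2-SVP in the gas phase. For reactant and product it brings a reaction energy in electronic energy between the separate, relaxed molecules of the two sides at B3LYP-D3(BJ)/6-31G(d)//B3LYP-D3(BJ)/def2-SVP in the gas phase that comes to 0.1 kcal/mol. What shift is that against the geometry's own level? In electronic energy in the gas phase, the change from B3LYP-D3(BJ)/def2-SVP to B3LYP-D3(BJ)/6-31G(d)//B3LYP-D3(BJ)/def2-SVP moves the barrier, counted from the reactant at its lowest located minimum, by 0.4 kcal/mol, which counts as about the same.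

Under the second, the opening faces a barrier of 32.2 kcal/mol in electronic energy above the reactant at its lowest located minimum at B3LYP-D3(BJ)/def2-TZVP//B3LYP-D3(BJ)/def2-SVP in the gas phase. Reactant and product now show a reaction energy in electronic energy between the separate, relaxed molecules of the two sides at B3LYP-D3(BJ)/def2-TZVP//B3LYP-D3(BJ)/def2-SVP in the gas phase that comes to -3.6 kcal/mol. And the shift for this basis set? In electronic energy in the gas phase, the change from B3LYP-D3(BJ)/def2-SVP to B3LYP-D3(BJ)/def2-TZVP//B3LYP-D3(BJ)/def2-SVP lowers the barrier, counted from the reactant at its lowest located minimum, by 1.2 kcal/mol.

Two levels with other functionals remain, each with a basis set of its own. Take the one with the basis set just used. It assigns the opening a barrier of 34.9 kcal/mol in electronic energy above the reactant at its lowest located minimum at PBE0-D3(BJ)/def2-TZVP//B3LYP-D3(BJ)/def2-SVP in the gas phase. Its result for the two sides is a reaction energy in electronic energy between the separate, relaxed molecules of the two sides at PBE0-D3(BJ)/def2-TZVP//B3LYP-D3(BJ)/def2-SVP in the gas phase that comes to 0.9 kcal/mol. What is the shift here? In electronic energy in the gas phase, the change from B3LYP-D3(BJ)/def2-SVP to PBE0-D3(BJ)/def2-TZVP//B3LYP-D3(BJ)/def2-SVP raises the barrier, counted from the reactant at its lowest located minimum, by 1.5 kcal/mol.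

The last level gives the saddle point a barrier of 36.6 kcal/mol in electronic energy above the reactant at its lowest located minimum at M06-2X/6-311+G(d,p)//B3LYP-D3(BJ)/def2-SVP in the gas phase. For reactant and product the calculation has a reaction energy in electronic energy between the separate, relaxed molecules of the two sides at M06-2X/6-311+G(d,p)//B3LYP-D3(BJ)/def2-SVP in the gas phase that comes to -1.3 kcal/mol. One shift remains to ask about. In electronic energy in the gas phase, the change from B3LYP-D3(BJ)/def2-SVP to M06-2X/6-311+G(d,p)//B3LYP-D3(BJ)/def2-SVP raises the barrier, counted from the reactant at its lowest located minimum, by 3.2 kcal/mol.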